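Four bonds have to change places between `C[C:6]1(C)[C:2](=O)[NH:8]1` and `C=[C:7]=[O:4]`. C6-C7 forms and O4-H8 forms, while C6-C2 breaks and N8-H8 breaks. The outcome is `C=[C:7]([OH:4])[C:6](C)(C)[N:8]=[C:2]=O`.

What do the drawn structures say about the rest of the skeleton? In the three-membered ring, C6 carries two methyl groups and is joined to both C2 and N8. Once the ring is opened at C6-C2, the nitrogen keeps its link to C6, and N8-C2 rises to a double bond. In the other molecule, C7-O4 drops to a single bond, and O4 ends up holding the hydrogen that N8 gave away.

How are the reacting atoms arranged at the saddle point? They are C6, C7, O4, H8, N8 and C2, and at the saddle point they form a ring of six atoms. All four exchanges belong to the same step.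

At which level was this arrangement located? The saddle point and the minima on both sides were optimised at B3LYP-D3(BJ)/def2-SVP in the gas phase; every other level named below is a single point on those structures.

How high is the climb? As a convention, energies are given in electronic energy at B3LYP-D3(BJ)/def2-SVP in the gas phase, unless something else is named, and a barrier is counted from the separated molecules. For the geometry's own level the calculation gives a 27.0 kcal/mol barrier in electronic energy above the separated molecules at B3LYP-D3(BJ)/def2-SVP in the gas phase.

What does the number become at the related level with the same basis set? Here the calculation gives a 32.7 kcal/mol barrier in electronic energy above the separated molecules at B3LYP/def2-SVP//B3LYP-D3(BJ)/def2-SVP in the gas phase. In terms of the shift, set against B3LYP-D3(BJ)/def2-SVP, B3LYP/def2-SVP//B3LYP-D3(BJ)/def2-SVP raises the barrier, counted from the separated molecules, by 5.7 kcal/mol, both in electronic energy in the gas phase.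

What does the next level give? The calculation gives a 34.8 kcal/mol barrier in electronic energy above the separated molecules at M06-2X/def2-TZVP//B3LYP-D3(BJ)/def2-SVP in the gas phase. As a shift, set against B3LYP-D3(BJ)/def2-SVP, M06-2X/def2-TZVP//B3LYP-D3(BJ)/def2-SVP raises the barrier, counted from the separated molecules, by 7.8 kcal/mol, both in electronic energy in the gas phase.

And the remaining level? The calculation gives a 36.3 kcal/mol barrier in electronic energy above the separated molecules at ωB97M-V/def2-TZVP//B3LYP-D3(BJ)/def2-SVP in the gas phase. For the shift, set against B3LYP-D3(BJ)/def2-SVP, ωB97M-V/def2-TZVP//B3LYP-D3(BJ)/def2-SVP raises the barrier, counted from the separated molecules, by 9.3 kcal/mol, both in electronic energy in the gas phase.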